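The forecaster thought first of two ends of a three-atom unit closing onto a carbon-carbon double bond in a single event. Let us put the structures on the board before we follow that thought. To fix names, partner A is `N#C[C:9]#[N+:1][O-:2]`, which bears N1, O2 and C9, and partner B is `O=C1C=CC(=O)[C:6](Cl)=[CH:5]1`, which bears C5 and C6. In partner A the cyano group sits on C9, C9 is drawn with a triple bond to N1, and N1 carries the oxide oxygen O2. In partner B the six-membered ring has two carbonyl groups, C5 bears a hydrogen, and C6 bears the chlorine. The product shows what has to happen. C9-C6 forms and O2-C5 forms, which closes a new ring fused onto the old one. C9-N1 drops to a double bond. C6-C5 drops to a single bond.

Now the reasoning from the structures alone. The forecaster reasoned that both partners are poor in electrons. It thought that the cyano group on C9 would push down the frontier orbitals of partner A and make it an eager reagent. The forecaster judged that a double bond flanked by two carbonyl groups should be among the good partners for such a reagent, so it expected an easy climb from the complex. For the geometry, the forecaster argued that the carbon-carbon contact would run ahead of the carbon-oxygen contact, and it thought that the chlorine on C6 would add some resistance there. It therefore expected the two new contacts to differ in length at the saddle point, with O2-C5 as the longer. The forecaster concluded that a reaction releasing much energy over an easy climb should have forming bonds that are still long, so the saddle point was expected to lie on the early side.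

We turn to the calculation, and we start with geometry. The reacting atoms form a ring of five atoms at the saddle point, and the path runs in one stage. The optimised saddle point has C9-C6 at 2.15 Å at the transition state. On that carbon-carbon contact, the forecast of 2.18 Å for C9-C6 was 0.03 Å too long, which counts as a hit. The oxygen end comes next, and there we find O2-C5 at 2.23 Å. The forecast of 2.38 Å for O2-C5 was 0.15 Å too long, which counts as a hit. For scale, the finished ring has C9-C6 at 1.52 Å at the product end of the path and O2-C5 at 1.46 Å.

Lengths are one measure of how far things have come, and bond orders are another. A word on definitions: bond orders are Wiberg bond orders in the IAO basis and charges are IAO charges, at B3LYP-D3(BJ)/def2-SVP. By that measure C9-C6 has covered 34% of the way to its product bond order at the transition state, and O2-C5 has covered 28% of the way to its product bond order. Over both contacts, the two forming bonds have made 31% of their change in bond order on average. As to where the saddle point lies along the way, the blind forecast that the transition state would be early holds: the saddle point is early.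

What do the two partners pay to reach that geometry? Here we need energies, so we state the convention: energies are given in electronic energy at ωB97M-V/def2-TZVP//B3LYP-D3(BJ)/def2-SVP in the gas phase, unless something else is named, and a barrier is counted from the complex of the two partners. Splitting the saddle point into its two bent fragments, the electronic distortion energy of partner A at B3LYP-D3(BJ)/def2-SVP in the gas phase, 23.0 kcal/mol, is larger than that of partner B, 6.9 kcal/mol. Against that cost stands an electronic interaction energy of -16.9 kcal/mol between the two distorted partners at the transition state at B3LYP-D3(BJ)/def2-SVP in the gas phase. Does charge move between the fragments? The computed answer is a net charge of -0.01 e on partner A at the transition state and a net charge of 0.01 e on partner B at the transition state. For the orbitals, the gap from the HOMO of partner A to the LUMO of partner B at B3LYP-D3(BJ)/def2-SVP, 4.5 eV, is smaller than the gap from the HOMO of partner B to the LUMO of partner A at B3LYP-D3(BJ)/def2-SVP, 5.4 eV.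

That leaves the overall energetics. Between the ends of the path we get a reaction energy in electronic energy between the minima at the two ends of the path at ωB97M-V/def2-TZVP//B3LYP-D3(BJ)/def2-SVP in the gas phase that comes to -32.9 kcal/mol. One count of the climb is a 12.9 kcal/mol barrier in electronic energy above the separated molecules at B3LYP-D3(BJ)/def2-SVP in the gas phase. The count we set out to judge is a 20.0 kcal/mol barrier in electronic energy above the complex of the two partners at ωB97M-V/def2-TZVP//B3LYP-D3(BJ)/def2-SVP in the gas phase. On the height of the climb, the blind forecast of 11.0 kcal/mol for the barrier in electronic energy above the complex of the two partners at ωB97M-V/def2-TZVP//B3LYP-D3(BJ)/def2-SVP in the gas phase was 9.0 kcal/mol too low.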